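What could the forecaster see, and what stayed hidden from it? It saw the drawn structures, the bonds that change and the shape of the transition state. It saw no number of the calculation. I start from the same place.

The reactant is `C/[CH:6]=[CH:1]/[CH2:5][CH2:7]/[CH:3]=[CH:8]/C(=O)C(F)(F)F`. It has two double bonds, linked by the two methylene carbons C5 and C7. C6 carries a methyl group. C8 carries the trifluoroacetyl group. The product is `C[C@@H:6]([CH:1]=[CH2:5])[C@H:8](C(=O)C(F)(F)F)[CH:3]=[CH2:7]`. I read off the changes. C6-C8 forms. C5-C7 breaks. C1-C5 rises to a double bond, and C7-C3 rises to a double bond. C6-C1 drops to a single bond, and C3-C8 drops to a single bond. The reacting atoms form a ring of six atoms at the transition state. Its shape is a boat, with the carbonyl of the trifluoroacetyl group s-cis to the reacting C3-C8 double bond.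

Now the forecast, step by step. The forecaster reasoned that groups on the two joining carbons would stretch the forming bond. It pictured two allyl-like pieces at the saddle point. It expected the breaking bond to be the shorter one of the two and the forming bond to be the longer one. On the barrier, the forecaster argued that a boat should cost extra energy against a chair. It thought that the trifluoroacetyl group would pull the barrier back down somewhat. On the energy balance, the forecaster reasoned that the reaction would be somewhat uphill, because internal double bonds and the conjugation with the carbonyl group would be given up for terminal double bonds. It concluded that the transition state would therefore be kept from being early, and that central should be the best word for it.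

I turn to the optimised geometry, and I take the forming bond. The saddle point has a C6-C8 distance of 2.40 Å at the transition state. On this length, the forecast of 2.35 Å for C6-C8 was 0.05 Å too short, which counts as a hit.

Next, the breaking bond. It starts from a C5-C7 distance of 1.55 Å at the reactant end of the path. At the saddle point the calculation finds a C5-C7 distance of 2.47 Å at the transition state. The forecast of 2.05 Å for C5-C7 was 0.42 Å too short. Side by side, C5-C7 at the transition state, 2.47 Å, is longer than C6-C8, 2.40 Å. The forecast that the breaking bond would be the shorter of the two does not hold.

What moves along the reaction coordinate? The structure has a single imaginary frequency of 307i cm-1. Within that mode, C6-C8 makes up 46% of the stretching of the two forming and breaking bonds in the imaginary mode, and C5-C7 makes up 54% of the stretching of the two forming and breaking bonds in the imaginary mode.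

Now the height of the barrier. I fix the convention once: unless something else is named, an energy here is an electronic energy at ωB97M-V/def2-TZVP on geometries from B3LYP-D3(BJ)/def2-SVP in the gas phase, and a barrier is counted from the minimum at the reactant end of the path. The computed climb is a barrier in electronic energy above the minimum at the reactant end of the path at ωB97M-V/def2-TZVP//B3LYP-D3(BJ)/def2-SVP in the gas phase that comes to 45.4 kcal/mol. For that number, the blind forecast of 37.0 kcal/mol for the barrier in electronic energy above the minimum at the reactant end of the path at ωB97M-V/def2-TZVP//B3LYP-D3(BJ)/def2-SVP in the gas phase was 8.4 kcal/mol too low. The two ends of the path are separated by a reaction energy of 6.5 kcal/mol in electronic energy between the minima at the two ends of the path at ωB97M-V/def2-TZVP//B3LYP-D3(BJ)/def2-SVP in the gas phase.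

How far have the bonds come at the top? I need a definition here: the bond orders are of Wiberg's kind, in the IAO basis and the charges are IAO charges, at B3LYP-D3(BJ)/def2-SVP. For the new bond, C6-C8 stands at 32% of its change in bond order at the transition state. For the old one, C5-C7 stands at 75% of its change in bond order. Across the pair, the two forming and breaking bonds have made 54% of their change in bond order on average. Where that leaves the saddle point on the path is my last question: the blind forecast that the transition state would be central holds: the transition state is central.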